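`C[N:1]=[N+:2]=[N-:4].C/[CH:6]=[CH:9]/C=O`

How far does one group on N1 move the barrier of this azide addition, and what else at the transition state moves beside it? The two reactions under test are `C[N:1]=[N+:2]=[N-:4].C/[CH:6]=[CH:9]/C=O>>C[N:1]1[N:2]=[N:4][C@H:9](C=O)[C@H:6]1C` and `C[Si](C)(C)[N:1]=[N+:2]=[N-:4].C/[CH:6]=[CH:9]/C=O>>C[Si](C)(C)[N:1]1[N:2]=[N:4][C@H:9](C=O)[C@H:6]1C`. They differ at one place alone: N1 carries a methyl group in the first and a trimethylsilyl group in the second. That group sits directly on a reacting atom. N1-C6 and N4-C9 are the two new bonds, and a five-membered ring closes. In `C/[CH:6]=[CH:9]/C=O`, C6 carries a methyl group and C9 the aldehyde group.

A careful reader needs three answers about the group on N1. How high is each barrier? What happens to the bonds at the saddle point? Where does each step end?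

Unless something else is named, an energy here is an electronic energy at ωB97M-V/def2-TZVP on geometries from B3LYP-D3(BJ)/def2-SVP in the gas phase, and a barrier is counted from the separated molecules. The calculation finds that going from the trimethylsilyl member to the methyl member lowers the barrier in electronic energy above the separated molecules at ωB97M-V/def2-TZVP//B3LYP-D3(BJ)/def2-SVP in the gas phase by 2.6 kcal/mol, from 18.8 kcal/mol to 16.2 kcal/mol.

A barrier alone names no structure. The saddle points come next. The bond orders are of Wiberg's kind, in the IAO basis and the charges are IAO charges, at B3LYP-D3(BJ)/def2-SVP.

The changed group stands on N1, and the bond to ask about is N1-C6. How long is it in each member? In the optimised structures, N1-C6 at the transition state of the trimethylsilyl member, 1.96 Å, is shorter than that bond at the transition state of the methyl member, 2.00 Å. What charge does N1 itself carry there? By the computed charges, the charge on N1 at the transition state of the trimethylsilyl member, -0.41 e, is more negative than that at the transition state of the methyl member, -0.17 e. And the two carbons under attack? On that side, the two members are about the same in the charge on C6 and the charge on C9, all at the transition state.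

What of the other new bond, at the opposite end of the azide? At the optimised geometries, N4-C9 at the transition state of the methyl member, 2.31 Å, is longer than that bond at the transition state of the trimethylsilyl member, 2.24 Å. Now set the two new bonds of one member against each other: N1-C6 at the transition state of the methyl member, 2.00 Å, is shorter than N4-C9, 2.31 Å, and N1-C6 at the transition state of the trimethylsilyl member, 1.96 Å, is shorter than N4-C9, 2.24 Å. Where does each saddle point stand on its path? Computed, the transition state of the methyl member is early, while the transition state of the trimethylsilyl member is central.

One question from the start remains open: where does each step end? In the calculation, the reaction energy in electronic energy between the separate, relaxed molecules of the two sides at ωB97M-V/def2-TZVP//B3LYP-D3(BJ)/def2-SVP in the gas phase for the methyl member, -27.9 kcal/mol, is lower than that for the trimethylsilyl member, -20.6 kcal/mol.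

Which way do the barrier and the N4-C9 distance go in this pair?

In this pair the lower barrier in electronic energy above the separated molecules at ωB97M-V/def2-TZVP//B3LYP-D3(BJ)/def2-SVP in the gas phase goes with the longer N4-C9 distance at the transition state.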